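What could a forecaster see in this step, and what could it not? It saw the structures, the bonds that change, the level and the medium; it saw no number from the calculation. The reaction is drawn thus: `C[C@H](C[S@+:6](c1ccc(/N=C/c2c([O-])ccc3ccccc23)cc1)[O-:1])c1ccccc1.C([CH2:3][Br:5])=C>>C=C[CH2:3][O:1][S@+:6](C[C@@H](C)c1ccccc1)c1ccc(/N=C/c2c([O-])ccc3ccccc23)cc1.[Br-:5]`. The drawing shows an SN2 attack on an alkyl halide by an anion. The drawing settles the bonding. O1-C3 forms and C3-Br5 breaks. In the substrate O1 is bonded to S6 alone, and in the product O1 is bonded to both S6 and C3, with bromide as a separate ion. The drawing leaves three things open: how high the barrier is, how long O1-C3 is at the saddle point, and how long C3-Br5 is there.

What can be reasoned from the structures alone? The forecaster reasoned that the sulfoxide oxygen would be a weak nucleophile. It thought that the remote naphtholate anion would help, but that charge would have to be pulled a long way apart. The forecaster expected the vinyl group beside C3 to help the transition state as well. The forecaster assumed that bringing two species together would cost free energy, and that attraction between them would offset part of that cost. On the bonds, the forecaster reasoned that a weak nucleophile and an uphill step would make the transition state late. It expected C3-Br5 to be strongly stretched, and it guessed a length for the forming bond too.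

Before any number is trusted, what kind of number is it? OrbMol v2 (a neural network potential) yielded the energies and structures. The measure is gas-phase free energy (low modes after Grimme, 1 atm and 298 K), from the separate molecules, if nothing else is said.

What separates the two sides of the equation? The calculation yields a reaction energy of 46.1 kcal/mol between the isolated, relaxed molecules of both sides. And how high is the saddle point? This step has a 34.0 kcal/mol barrier. The blind forecast of 24.0 kcal/mol for the barrier turned out 10.0 kcal/mol too low. The path started from a single starting conformer.

What has to be known next is the state of the bonds in that one structure. The charges and the Wiberg bond orders were taken from GFN2-xTB. The saddle point shows an O1-C3 bond order of 0.43 at the transition state and a C3-Br5 bond order of 0.34. The third bond to ask about is the one between sulfur and oxygen, and the same structure has an S6-O1 bond order of 1.48. And what of the two molecules as wholes? The substrate has given up charge at the saddle point, and the allyl bromide has taken up charge at the saddle point.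

Bond orders are one measure; what do the distances say? Take the breaking bond: the calculation returns C3-Br5 measuring 1.97 Å at the reactant end, and the saddle point has C3-Br5 measuring 2.71 Å in the transition structure. The guess of 2.45 Å for C3-Br5 proved 0.26 Å too short.

That leaves the forming bond. The optimised structures show O1-C3 at 1.48 Å at the product end of the path and an O1-C3 distance of 1.83 Å in the transition structure. The forecast of 1.97 Å for O1-C3 ended up 0.14 Å too long. The potential approximates ωB97M-V with def2-TZVPD.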